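`C/[CH:9]=[C:6](\C)O[C:8](=O)[NH:4]C`

I begin with the ring where the bonds change. At the saddle point the reacting atoms form a ring of four atoms: C6, C9, N4 and C8. Let me place them in the starting molecule, `C/[CH:9]=[C:6](\C)O[C:8](=O)[NH:4]C`. C9 and C6 share the double bond. C6 carries a methyl group and an oxygen. That oxygen leads to the carbonyl carbon C8, and C8 holds N4 with its methyl group.

Now the product, `C[C@@H:9]([C@:6]1(C)O[C:8]1=O)[NH:4]C`. C8-C6 forms. With the oxygen that already links these two carbons, a three-membered lactone closes. N4-C9 forms, so the methylamino group ends up on the neighbouring carbon. C8-N4 breaks. C6-C9 drops to a single bond. I commit to that reading: the nitrogen leaves the carbonyl carbon for one end of the alkene, and the carbonyl carbon takes the other end.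

The saddle point and the minima on both sides were optimised at B3LYP-D3(BJ)/def2-SVP. All other levels are single points on those structures.

What do I want to know? How high is the barrier at the geometry's own level? What does each other level make of it? What is the size of the step from level to level? What does the dispersion term do?

A convention before any energy: what follows is electronic energy at B3LYP-D3(BJ)/def2-SVP in the gas phase wherever nothing else is named, with each barrier counted from the minimum at the reactant end of the path.

I take the barriers level by level, the geometry's own level to start. Here I find a barrier in electronic energy above the minimum at the reactant end of the path at B3LYP-D3(BJ)/def2-SVP in the gas phase that comes to 79.0 kcal/mol. Next, the level stripped of its dispersion term yields a barrier in electronic energy above the minimum at the reactant end of the path at B3LYP/def2-SVP//B3LYP-D3(BJ)/def2-SVP in the gas phase that comes to 80.7 kcal/mol. Then comes a barrier in electronic energy above the minimum at the reactant end of the path at M06-2X/def2-TZVP//B3LYP-D3(BJ)/def2-SVP in the gas phase that comes to 80.0 kcal/mol. The list ends with a barrier in electronic energy above the minimum at the reactant end of the path at ωB97M-V/def2-TZVP//B3LYP-D3(BJ)/def2-SVP in the gas phase that comes to 78.7 kcal/mol.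

Reaction energies get their own pass, in the same order. The geometry's own level has a reaction energy of 32.4 kcal/mol in electronic energy between the minima at the two ends of the path at B3LYP-D3(BJ)/def2-SVP in the gas phase. The next entry is a reaction energy of 34.3 kcal/mol in electronic energy between the minima at the two ends of the path at B3LYP/def2-SVP//B3LYP-D3(BJ)/def2-SVP in the gas phase. After it stands a reaction energy of 30.4 kcal/mol in electronic energy between the minima at the two ends of the path at M06-2X/def2-TZVP//B3LYP-D3(BJ)/def2-SVP in the gas phase. The remaining one is a reaction energy of 28.6 kcal/mol in electronic energy between the minima at the two ends of the path at ωB97M-V/def2-TZVP//B3LYP-D3(BJ)/def2-SVP in the gas phase.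

Now the shifts of the barrier. For the dispersion term, at B3LYP-D3(BJ)/def2-SVP, in electronic energy, the D3(BJ) dispersion term lowers the barrier, counted from the minimum at the reactant end of the path, by 1.7 kcal/mol. Next level: set against B3LYP-D3(BJ)/def2-SVP, M06-2X/def2-TZVP//B3LYP-D3(BJ)/def2-SVP moves the barrier, counted from the minimum at the reactant end of the path, by 1.0 kcal/mol, which counts as about the same, both in electronic energy in the gas phase. And to finish, set against B3LYP-D3(BJ)/def2-SVP, ωB97M-V/def2-TZVP//B3LYP-D3(BJ)/def2-SVP moves the barrier, counted from the minimum at the reactant end of the path, by 0.4 kcal/mol, which counts as about the same, both in electronic energy in the gas phase.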